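`C[O+]=[C-:9][O:7][CH2:4]C`

The bonds that form and break in this step lie in a ring of three atoms, C4, O7 and C9. In the reactant `C[O+]=[C-:9][O:7][CH2:4]C`, the methylene carbon C4 of an ethyl group is bonded to O7, and O7 is bonded to C9, the carbon drawn with a formal negative charge beside a methylated oxygen drawn with a formal positive charge. In the product `CO[C:9](=[O:7])[CH2:4]C`, C4 is bonded to C9. Read from the drawings, C4-O7 breaks, C4-C9 forms, C9-O7 rises to a double bond, and the bond from C9 to the methylated oxygen drops to a single bond. The ethyl group thus changes its partner from oxygen to the neighbouring carbon, and the methoxy group stays attached to C9 on both sides. Three questions arise from the structures. How distant is C4 from each of its two partners at the saddle point? How far has each bond changed there? What does O7 carry while C4 is held between the two atoms?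

The data set of Grambow, Pattanaik and Green reports no path followed down from this saddle point; it checked that the motion of the imaginary mode fits the bonds that change. The saddle point and the energies at B97-D3/def2-mSVP are the set's: electronic energies in the gas phase, each side as the set optimised it. Ours, at B3LYP-D3(BJ)/def2-SVP on the set's geometries, are the bond orders (Wiberg, IAO basis), the IAO charges and any energy named at that level. The direction told here is the opposite of the one that the set lists, and the barrier at the set's level is counted from the set's own energies of the saddle point and of the side told here as the reactant.

For reference, the optimised structures have a C4-O7 distance of 1.45 Å in the reactant and a C4-C9 distance of 1.52 Å in the product. The saddle point shows 1.88 Å for C4-O7 and 1.98 Å for C4-C9 at the transition state. The bond orders describe the same picture as C4-O7 with a bond order of 0.39 and C4-C9 with a bond order of 0.47. On the share of change in each: C4-O7 has made 60% of its change in bond order, and C4-C9 has made 48% of its change in bond order. For the pair, the two forming and breaking bonds have made 54% of their change in bond order on average, and this is a central transition state. The third edge of the ring appears as C9-O7 with a bond order of 1.49 at the transition state.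

On the question of charge at oxygen, the analysis assigns O7 with a charge of -0.31 e in the reactant and O7 with a charge of -0.44 e at the transition state. The carbon partner is described as C9 with a charge of 0.08 e in the reactant and C9 with a charge of 0.18 e at the transition state.

How high is the climb to this three-membered arrangement? The calculation gives a barrier above the reactant that comes to 45.1 kcal/mol. The comparison of the two sides yields a reaction energy that comes to -57.3 kcal/mol. The back reaction faces a reverse barrier above the product that comes to 102.4 kcal/mol.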